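For the step `O=[C:7]([CH:8]=[N+:2]=[N-:3])[CH2:1]CC(F)F>>[N:3]#[N:2].O=[C:7]=[CH:8][CH2:1]CC(F)F`, which bonds are made and broken, how far does its barrier differ between two kinds of calculation on one set of geometries, and what is to be allowed for on a next step of the same class?

The step drawn here, read from left to right, is a Wolff rearrangement.

The bond to be made is C1-C8; the bonds to be broken are C1-C7 and C8-N2. The reactant is a diazo ketone. C7 is its carbonyl carbon, bonded to the oxygen, to C8 and to C1. C8 bears one hydrogen and the diazo unit, in which N2 carries the formal positive charge and N3 the formal negative charge. C1 is a methylene carbon, and its chain runs on through a second methylene to a difluoromethyl end. One product is dinitrogen, with a triple bond between N2 and N3. The other is a ketene: C7-C8 rises to a double bond, C7 now bears two double bonds, to the oxygen and to C8, and C8 bears C1 and its hydrogen.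

On geometries from B3LYP-D3(BJ)/def2-SVP throughout: electronic energies in the gas phase, with barriers from the reactant at its lowest located minimum. This step's barrier is 38.1 kcal/mol at M06-2X/def2-TZVP and 33.6 kcal/mol at ωB97M-V/def2-TZVP: it moves by -4.5 kcal/mol. Over 107 steps of the class, computed alike, that change has a median of -4.0 kcal/mol; its middle eight tenths run from -4.3 kcal/mol to -3.7 kcal/mol: this step lies under the lower end of that span. For a next step of this class computed alike: add the class's median to the barrier at M06-2X/def2-TZVP and allow for 0.3 kcal/mol: in eight of ten or more of these steps the sum lay that near the barrier at ωB97M-V/def2-TZVP. If nothing is added, this step's barrier at M06-2X/def2-TZVP is 4.5 kcal/mol off the one at ωB97M-V/def2-TZVP; with the median added the sum reads 34.1 kcal/mol and misses by 0.5 kcal/mol: outside the allowance. This step is one of the 107 steps counted.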